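What stands on or next to the reacting atoms can be read off the reaction as drawn: `C[C:5](=[O:2])[C:10](C1OCCO1)=[C:8]=[O:1].C[C:4](C(F)(F)F)=[O:9]>>C[C:5]1=[C:10](C2OCCO2)[C:8](=[O:1])[O:9][C@:4](C)(C(F)(F)F)[O:2]1`.

As drawn, from left to right, this step is a [4+2] cycloaddition of an alpha-oxoketene with a carbonyl compound to a 1,3-dioxin-4-one.

What is the alpha-oxoketene on the left? Its ketene unit runs through C10, C8 and O1, and C8 carries nothing beyond C10 and O1. C10 bears a dioxolane ring, joined through the ring carbon between the two ring oxygens. C10 also bears an acetyl group, whose carbonyl carbon C5 holds O2 and a methyl group.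

What is the carbonyl compound? It is a ketone: C4 is double-bonded to O9 and carries a methyl group and a trifluoromethyl group.

What stands on the right? One molecule, `C[C:5]1=[C:10](C2OCCO2)[C:8](=[O:1])[O:9][C@:4](C)(C(F)(F)F)[O:2]1`, with a six-membered ring of C5, C10, C8, O9, C4 and O2. O1 stands outside this ring as the carbonyl oxygen on C8. C4 bears two ring oxygens beside its methyl and trifluoromethyl groups, and it is a stereocentre drawn with one configuration.

Which bonds are new? Two bonds form. O2-C4 joins the acetyl oxygen to the ketone carbon, and C8-O9 joins the central ketene carbon to the ketone oxygen.

Which bonds are gone? None breaks outright in the drawing. O2-C5 drops to a single bond, C4-O9 drops to a single bond and C10-C8 drops to a single bond, while C5-C10 rises to a double bond.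

By reaction energy is meant the difference between the separate, relaxed molecules of the two sides; the comparison is of electronic energies in the gas phase; only the level of the energy changes: the geometries are those of B3LYP-D3(BJ)/def2-SVP. This step's reaction energy reads -32.4 kcal/mol at M06-2X/def2-TZVP and -30.9 kcal/mol at ωB97M-V/def2-TZVP: a shift of +1.5 kcal/mol. For this class (473 counted steps), shifts run from +1.2 kcal/mol to +2.5 kcal/mol in eight cases of ten, with a median of +1.9 kcal/mol; this step is among those counted and lies inside that span. For a further step in this class, its reaction energy at M06-2X/def2-TZVP plus 1.9 kcal/mol stands for the one at ωB97M-V/def2-TZVP; the margin is 0.7 kcal/mol, that span's farthest reach from its median; the margin tells how well the one level can stand in for the other in this class, not how accurate either is. On this step: -32.4 kcal/mol plus 1.9 kcal/mol gives -30.5 kcal/mol, where ωB97M-V/def2-TZVP gives -30.9 kcal/mol, 0.4 kcal/mol away, inside the margin.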